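Let's begin with what you can read off the drawing. Take the left partner, `[CH:9]#[N+:1][CH2-:5]`. You see C9, carrying a single hydrogen and triply bonded to N1. N1 holds the formal positive charge, and the formal negative charge sits on its other neighbour, C5, a methylene end. Now take the alkene, `CC(=O)N(C)[CH:2]=[CH2:3]`. On C2 sits an amide nitrogen, which also bears a methyl group and an acetyl group, and C2 keeps one hydrogen of its own. Its neighbour C3 is a bare methylene end, with two hydrogens on it.

Put the partners side by side and you get the whole step: `[CH:9]#[N+:1][CH2-:5].CC(=O)N(C)[CH:2]=[CH2:3]>>CC(=O)N(C)[C@@H:2]1[CH2:5][N:1]=[CH:9][CH2:3]1`. The step drawn here, read from left to right, is a 1,3-dipolar cycloaddition of a nitrile ylide to an alkene.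

Write the labels down, because you will need them all the way along. Read the right side of the arrow with them. C9-C3 forms and C5-C2 forms. C3-C2 drops to a single bond. The product, `CC(=O)N(C)[C@H:2]1[CH2:3][CH:9]=[N:1][CH2:5]1`, holds a five-membered ring. Count what each partner brings to it: the left one gives C9, N1 and C5, the alkene gives C2 and C3. Notice who meets whom: C9 meets the methylene end C3, and C5 meets C2, the carbon holding the amide nitrogen. In the product, N1 is doubly bonded to C9.

You need two terms for walking the path. What follows is electronic energy at B3LYP-D3(BJ)/def2-SVP in the gas phase, with each barrier counted from the complex of the two partners, wherever nothing else is named. Also, by bond order is meant the Wiberg bond order in the IAO basis, by charge the IAO charge.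

Keep your eye on two pairs of atoms, C9 with C3 and C5 with C2. How far apart do they stand on the climb? 23% into the stretch of the path in which the bonds change, the electronic energy at B3LYP-D3(BJ)/def2-SVP in the gas phase stands at 11.8 kcal/mol above the complex of the two partners; C9-C3 is 2.45 Å long (bond order 0.17), C5-C2 is 2.63 Å long (0.14).

Along the path the bonds change in one stage.

Where does the transition state lie? The transition state lies at 36% of the stretch of the path in which the bonds change.

How high is it? The calculation gives a 13.5 kcal/mol barrier above the complex of the two partners, in electronic energy at B3LYP-D3(BJ)/def2-SVP in the gas phase. Beside it stands a 15.0 kcal/mol barrier above the complex of the two partners, in electronic energy at ωB97M-V/def2-TZVP//B3LYP-D3(BJ)/def2-SVP in the gas phase.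

Is this transition state early or late? Early or late is judged here by the bond orders: on average the two forming bonds have come 28% of their way at the transition state (early under 40%, late over 60%), which makes it early; the place on the way, in per cent of the stretch, is a second measure.

Now turn to C9-C3 and C5-C2 near the close of that stretch. 98% into the stretch of the path in which the bonds change, the electronic energy at B3LYP-D3(BJ)/def2-SVP in the gas phase stands at 44.4 kcal/mol below the complex of the two partners; C9-C3 is 1.57 Å long (bond order 0.98), C5-C2 is 1.82 Å long (0.88).

The point at 98% of that stretch is not the path's end: its energy stands 13.9 kcal/mol above the minimum at the product end of the path. For the step as a whole, the calculation arrives at a -58.3 kcal/mol reaction energy between the minima at the two ends of the path, in electronic energy at B3LYP-D3(BJ)/def2-SVP in the gas phase. B3LYP-D3(BJ)/def2-SVP puts this step's reaction energy too high: on the same geometries ωB97M-V/def2-TZVP gives -66.9 kcal/mol.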